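I begin with what the forecaster could see. It could see the two structures, the bonds that change, the level and the medium. It could see no number from the calculation. So I sit where it sat and read the drawing.

The step is drawn like this: `N#Cc1cccc([N:2]=[N+:6]=[N-:4])c1.C/[CH:5]=[CH:8]/CC#N>>C[C@@H:5]1[N:2](c2cccc(C#N)c2)[N:6]=[N:4][C@H:8]1CC#N`.

As drawn, from left to right, this step is a 1,3-dipolar cycloaddition of an azide to an alkene.

Partner A is `N#Cc1cccc([N:2]=[N+:6]=[N-:4])c1`, which bears N2, N4 and N6, and partner B is `C/[CH:5]=[CH:8]/CC#N`, which bears C5 and C8.

N2 carries the aryl ring, and that ring carries a cyano group. N6 is the middle nitrogen of the chain. N4 is its terminal atom. C5 carries a methyl group. C8 carries a cyanomethyl group. I commit to the bookkeeping: N2-C5 forms and N4-C8 forms. N2-N6 drops to a single bond. C5-C8 drops to a single bond. The product holds a ring of five atoms: N2, N6, N4, C8 and C5.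

What would someone make of this from the structures alone? The forecaster judged the alkene to be an unactivated partner. It expected a sluggish addition and a barrier to suit one. The forecaster reasoned that the terminal N4 would be the carbon-seeking end. It mistook the aryl-bearing N2 for the more electrophilic end, which in an azide is the terminal nitrogen, and thought that N2 would bond late. It expected N4-C8 to be the shorter distance at the transition state, with N2-C5 lagging. It expected both distances to stay beyond their product values and the azide to stay nearly linear. It concluded that the transition state would be central.

Now I open the calculation. I go to the saddle point. It has a single imaginary frequency of 385i cm-1. The path runs in one stage.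

I take the bond at C5 next. The optimised structure has an N2-C5 distance of 2.17 Å at the transition state. The forecast of 2.30 Å for N2-C5 proved 0.13 Å too long, which counts as a hit.

Then I take the bond at C8. The same structure has an N4-C8 distance of 2.11 Å. The forecast of 2.12 Å for N4-C8 proved 0.01 Å too long, which counts as a hit.

I set the two side by side. N4-C8 at the transition state, 2.11 Å, is shorter than N2-C5, 2.17 Å.

How does the imaginary mode divide the motion? Of the stretching of the two forming bonds in the imaginary mode, N2-C5 makes up 39%. Of the stretching of the two forming bonds in the imaginary mode, N4-C8 makes up 61%.

I turn to the other end of the path for a yardstick. The ring there has an N2-C5 distance of 1.47 Å at the product end of the path and an N4-C8 distance of 1.48 Å.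

I want a second gauge of position on the path. Bond orders are Wiberg bond orders in the IAO basis and charges are IAO charges, at B3LYP-D3(BJ)/def2-SVP. The forming bonds carry a bond order of 0.31 for N2-C5 at the transition state and a bond order of 0.37 for N4-C8. Beside them stand a bond order of 1.38 for N2-N6, a bond order of 1.51 for C5-C8 and a bond order of 2.09 for N6-N4.

I put the forming bonds on a scale from reactant to product. N2-C5 has covered 33% of the way to its product bond order. N4-C8 has covered 38% of the way to its product bond order. The two forming bonds have made 35% of their change in bond order on average.

The blind forecast that the transition state would be central does not hold: this is an early transition state.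

Does charge pass between the partners? Partner A has taken up 0.08 e of charge at the transition state. Partner B has given up 0.08 e of charge at the transition state.

Orbitals and energies remain, and I fix the convention now. Unless the sentence names something else, read every energy as electronic energy at M06-2X/def2-TZVP on geometries from B3LYP-D3(BJ)/def2-SVP in the gas phase and every barrier as measured from the complex of the two partners.

Which orbital pair sits closer? The gap from the HOMO of partner A to the LUMO of partner B at B3LYP-D3(BJ)/def2-SVP, 7.0 eV, is larger than the gap from the HOMO of partner B to the LUMO of partner A at B3LYP-D3(BJ)/def2-SVP, 5.2 eV.

What does it cost to reach the saddle-point shapes? The 23.0 kcal/mol of electronic energy to distort partner A, the 9.3 kcal/mol of electronic energy to distort partner B and the electronic interaction energy of -20.6 kcal/mol between them add up to the barrier of 11.7 kcal/mol in electronic energy above the separated molecules at B3LYP-D3(BJ)/def2-SVP in the gas phase.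

I check the whole path next. The calculation gives a reaction energy that comes to -21.5 kcal/mol between the minima at the two ends of the path, in electronic energy at M06-2X/def2-TZVP//B3LYP-D3(BJ)/def2-SVP in the gas phase.

Then comes the climb I came for. It stands at a barrier of 27.5 kcal/mol above the complex of the two partners, in electronic energy at M06-2X/def2-TZVP//B3LYP-D3(BJ)/def2-SVP in the gas phase.

The blind forecast of 23.0 kcal/mol for the barrier in electronic energy above the complex of the two partners at M06-2X/def2-TZVP//B3LYP-D3(BJ)/def2-SVP in the gas phase proved 4.5 kcal/mol too low.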